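In `CCO[C@H:4]1[C:8](=O)[C:1](OC)=[C:5]1OC>>CCO/[CH:4]=[C:5](/OC)[C:1](OC)=[C:8]=O` one bond has to break, C8-C4, and the drawing marks none that forms. The step drawn here, read from left to right, is an electrocyclic ring opening of a cyclobutenone to a vinylketene.

Three neighbouring bonds are drawn differently on the two sides. C8-C1 rises to a double bond, C5-C4 rises to a double bond, and C1-C5 drops to a single bond. What else sits on these atoms?

The reactant has a four-membered ring of carbon atoms. C8 carries the carbonyl oxygen, C4 carries the ethoxy group and a hydrogen, and C1 and C5 each carry a methoxy group. Each end of the breaking bond therefore bears oxygen. On the right of the arrow the ring is gone: C8 is the central carbon of the ketene unit, C1 keeps its methoxy group, and the new double bond C5-C4 carries the other two alkoxy groups.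

How far apart do C8 and C4 have to move to reach the top of the path? The calculation takes them from a C8-C4 distance of 1.57 Å at the reactant end of the path to a C8-C4 distance of 2.25 Å at the transition state.

How far has each bond changed by then? Here the charges are IAO charges and the bond orders are of Wiberg's kind, in the IAO basis. For the breaking bond, C8-C4 stands at 66% of its change in bond order at the transition state, and the saddle point has C8-C4 with a bond order of 0.32. The three neighbouring bonds appear there as C8-C1 with a bond order of 1.35, C5-C4 with a bond order of 1.31 and C1-C5 with a bond order of 1.23.

Does charge shift between the two atoms that part? The two carry 0.33 e on C8 at the reactant end of the path and 0.04 e on C4. Next come 0.36 e on C8 at the transition state and -0.04 e on C4.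

Where between reactant and product does this structure lie? The saddle point is late. Does the path pause at an intermediate on the way? The path has a single stage.

That leaves the energies, and here the level is B3LYP-D3(BJ)/def2-SVP in the gas phase, the energies are given in enthalpy and a barrier is counted from the minimum at the reactant end of the path, unless something else is named. The climb to the saddle point comes out as a 32.2 kcal/mol barrier at B3LYP-D3(BJ)/def2-SVP in the gas phase, in enthalpy, above the minimum at the reactant end of the path. The step ends with a 17.6 kcal/mol reaction energy at B3LYP-D3(BJ)/def2-SVP in the gas phase, in enthalpy, between the minima at the two ends of the path.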